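`C[C@@H:3]1[C:2](=O)[CH:7]=[C:8]1c1c(F)c(F)c(F)c(F)c1F>>C/[CH:3]=[C:8](/c1c(F)c(F)c(F)c(F)c1F)[CH:7]=[C:2]=O`

`C[Si](C)(C)C[C:8]1=[CH:7][C:2](=O)[C@@H:3]1C>>C[Si](C)(C)C/[C:8](=[CH:3]/C)[CH:7]=[C:2]=O`

One class holds both reactions shown: taken from left to right as drawn, either one is an electrocyclic ring opening of a cyclobutenone to a vinylketene.

One group is swapped between the two drawings, and it stands on C8: the pentafluorophenyl member carries a pentafluorophenyl ring there, the (trimethylsilyl)methyl member a (trimethylsilyl)methyl group. The rest of the account serves both reactions alike. On the left-hand side stands a four-membered ring of C2, C3, C8 and C7. C2 is the ketone carbon, C3 carries a methyl group and a hydrogen, C7 carries a hydrogen, and C7 and C8 share the ring's double bond. On the right-hand side an open chain stands in place of the ring, running from C3 through C8 and C7 to C2, with the methyl group at one end and the ketene oxygen at the other. Reading across, the C2-C3 bond is lost, and the ring with it. C2-C7 rises to a double bond, which gives C2 two double bonds, one to C7 and one to oxygen. C8-C3 rises to a double bond, and C7-C8 drops to a single bond.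

The swapped group sits directly on C8 on both sides, so it stands on an atom whose bonds change. C8 is also a neighbour of C3, one end of the lost bond, and it lies across the ring from C2, the other end. In the pentafluorophenyl member a carbon of the aryl ring is bonded to C8. In the (trimethylsilyl)methyl member a methylene carbon is bonded to C8, and the silicon stands on that methylene carbon.

The reaction energies compared are electronic ones, for the gas phase; right-hand side less left-hand side, taken between the reactant and the product, each at its lowest located minimum: that is either member's reaction energy; the same structures, those optimised at B3LYP-D3(BJ)/def2-SVP, are used at both levels; two reaction energies within 1.0 kcal/mol of each other are too close to call; otherwise the more negative one is named as the lower.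

At B3LYP/def2-SVP, 1.1 kcal/mol is computed as the reaction energy of the pentafluorophenyl member, 2.5 kcal/mol as that of the (trimethylsilyl)methyl member; the difference comes to 1.4 kcal/mol, and the lower value belongs to the pentafluorophenyl member.

At B3LYP-D3(BJ)/def2-SVP the reaction energy of the pentafluorophenyl member is 0.5 kcal/mol and that of the (trimethylsilyl)methyl member 1.4 kcal/mol: too close to call, the difference being 0.9 kcal/mol.

On paper, the (trimethylsilyl)methyl member's reaction forwards and the pentafluorophenyl member's backwards add up to an exchange, whose energy is the (trimethylsilyl)methyl member's reaction energy less the pentafluorophenyl member's.

The pentafluorophenyl member's reaction energy shifts by -0.6 kcal/mol between B3LYP/def2-SVP and B3LYP-D3(BJ)/def2-SVP; the (trimethylsilyl)methyl member's shifts by -1.1 kcal/mol; the difference between the two changes by 0.5 kcal/mol, from +1.4 kcal/mol to +0.9 kcal/mol.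

From 307 reactions of this class 350 pairs were formed and counted: this change of level shifts a reaction energy by 0.6 kcal/mol and the difference within a pair by 0.4 kcal/mol, median sizes; in eight pairs out of ten the difference changes by at most 0.8 kcal/mol; of 253 pairs with a lower member at B3LYP/def2-SVP, that member is still the lower at B3LYP-D3(BJ)/def2-SVP in 238, the other one in none, and the call is too close in 15; this pair was itself counted.

For one more pair from the class, no correction is applied: the difference at B3LYP/def2-SVP is taken over at B3LYP-D3(BJ)/def2-SVP, and eight times out of ten that misses by 0.8 kcal/mol or less; the lower member stays the lower in 238 of 253 pairs that can be ranked; single reaction energies are shifted more, but less than twice as much: 0.6 kcal/mol against 0.4 kcal/mol in the median; the counts compare one setting with the other and give no verdict on either level.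

This pair's own difference changes by 0.5 kcal/mol between the two settings, within the rule's 0.8 kcal/mol; the pentafluorophenyl member lies lower at B3LYP/def2-SVP, while at B3LYP-D3(BJ)/def2-SVP no lower member can be named.

How often such an estimate holds was counted on some computed cases of the class; for further cases it may hold less often.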